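`COC(=O)[CH:7]=[N+:5]=[N-:6].C/[N:9]=[CH:4]/CCC#N`

An ester group sits directly on C7, the diazo carbon, which also keeps one hydrogen. Next to it, N5 bears the formal plus charge, and N6, at the end of the diazo unit, bears the formal minus charge. In the imine, a methyl group sits on N9, while C4 carries one hydrogen and a chain of two methylene units ending in a cyano group. Drawn with labels, the step is `COC(=O)[CH:7]=[N+:5]=[N-:6].C/[N:9]=[CH:4]/CCC#N>>COC(=O)[C@@H:7]1[N:5]=[N:6][N:9](C)[C@H:4]1CCC#N`. The step drawn here, read from left to right, is a 1,3-dipolar cycloaddition of a diazo compound to an imine. The left side holds two separate molecules, the diazo ester and the imine. The right side holds one molecule, with a five-membered ring of two carbons and three nitrogens in a row. Two bonds are new on the product side: C7-C4 joins the diazo carbon to the imine carbon, and N6-N9 joins the end nitrogen of the diazo unit to the imine nitrogen. No pair of atoms bonded on the left comes apart altogether. C7-N5 drops to a single bond, and C4-N9 drops to a single bond. The formal charges on N5 and N6 are gone in the product as drawn. C7 and C4 are stereocentres in the product, each drawn with a defined configuration. Geometries, harmonic frequencies and energies are all computed at B3LYP-D3(BJ)/def2-SVP in the gas phase; each reaction energy is the difference between the separate, relaxed molecules of the two sides: what the product side has, less what the reactant side has; throughout this class two molecules become one. This step's reaction energy: -20.8 kcal/mol in electronic energy, -16.3 kcal/mol with zero-point energy; the correction is +4.5 kcal/mol. The correction is a change in zero-point energy, the energy that every vibration keeps even at absolute zero: two molecules end as one, so free motion has turned into further vibrations, and the product side holds more zero-point energy. Across all classes, over 22,029 computed steps in which two molecules become one (none larger than 28 non-hydrogen atoms), around a median of +4.5 kcal/mol, four in five of the corrections lie from +3.4 kcal/mol to +5.6 kcal/mol; for a step whose class is not counted, that gives: electronic reaction energy plus 4.5 kcal/mol, margin 1.1 kcal/mol. That margin comes from the classes counted, most of them cycloadditions, and holds less often outside them. Counting this class alone, 68 steps give a median correction of +4.9 kcal/mol, four in five between +4.3 kcal/mol and +5.5 kcal/mol; this step lies inside that range. With the class known, add 4.9 kcal/mol to a further step's electronic reaction energy to get the one with zero-point energy, with a margin of 0.6 kcal/mol, that range's farthest reach from its median; the two margins come from how far the corrections scatter; the error of the level itself is in neither. On this step the rule by the count of molecules gives -16.3 kcal/mol, which is the computed value to the tenth. By the class's rule the estimate is -20.8 kcal/mol plus 4.9 kcal/mol, or -15.9 kcal/mol: a gap of 0.4 kcal/mol to the computed -16.3 kcal/mol, inside that rule's margin of 0.6 kcal/mol; of the two the rule by the count of molecules lands nearer.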